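`CO[C:5]1=[CH:6][C:2](=O)[C@H:8]1c1ccco1`

Which of the bonds C2-C8, C2-C6, C5-C8 and C6-C5 are made and which are broken in `CO[C:5]1=[CH:6][C:2](=O)[C@H:8]1c1ccco1>>CO/[C:5]([CH:6]=[C:2]=O)=[CH:8]/c1ccco1`?

The step drawn here, read from left to right, is an electrocyclic ring opening of a cyclobutenone to a vinylketene.

What stands on the left? The reactant `CO[C:5]1=[CH:6][C:2](=O)[C@H:8]1c1ccco1` is a four-membered carbon ring closed through C2, C6, C5 and C8, and C2 carries the carbonyl oxygen.

What stands on the right? The product `CO/[C:5]([CH:6]=[C:2]=O)=[CH:8]/c1ccco1` is an open chain of the same four carbons, with C2 and its oxygen at one end and C8 at the other.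

Which bonds change? C2-C8 breaks, and no two atoms that were apart in the reactant become bonded. C2-C6 rises to a double bond, so C2 stands between two double bonds, one to C6 and one to its oxygen. C5-C8 rises to a double bond. C6-C5 drops to a single bond.

What sits at these atoms? C5 bears a methoxy group through its oxygen. C6 bears one hydrogen. C8 bears one hydrogen and a furan ring, joined through the ring carbon next to the furan oxygen, and it is drawn as a stereocentre in the reactant. C2 bears no hydrogen.

Each reaction energy is taken between the minima at the two ends of the path; the geometries come from B3LYP-D3(BJ)/def2-SVP and stay the same at both levels; the energies are electronic, in the gas phase.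

This step's reaction energy is 0.5 kcal/mol at B3LYP-D3(BJ)/def2-SVP and -0.5 kcal/mol at B3LYP-D3(BJ)/def2-TZVP; the shift is -1.0 kcal/mol; so the reaction energy changes sign with the level.

For this class (127 counted steps), the same change of level shifts the reaction energy by -1.7 kcal/mol in the median, by -2.2 kcal/mol to -1.0 kcal/mol in eight of ten; among those counted, this step lies at the upper end of that span.

As to a further step of the class, the class's rule gives that step's reaction energy at B3LYP-D3(BJ)/def2-TZVP as the one at B3LYP-D3(BJ)/def2-SVP less 1.7 kcal/mol, usually to within 0.7 kcal/mol (how far that span reaches from its median); that margin is on the change of level alone.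

Worked on this step, 0.5 kcal/mol less 1.7 kcal/mol makes -1.2 kcal/mol; the value computed at B3LYP-D3(BJ)/def2-TZVP is -0.5 kcal/mol, 0.7 kcal/mol away, inside the margin.

How often such an estimate holds was counted on some computed cases of the class; for further cases it may hold less often.

This step's reaction energy is better taken from ωB97M-V/def2-TZVP, which on the same geometries gives +5.6 kcal/mol. In electronic energy the path therefore ends above its start, not below.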